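In `[CH:1]#[N+:6][S-:4].COC[C:3](c1ncco1)=[O:9]>>COC[C@:3]1(c2ncco2)[S:4][N:6]=[CH:1][O:9]1` the bonds to be made are C1-O9 and S4-C3, and the two that change order, with neither severed, are C1-N6 and O9-C3. As drawn, from left to right, this step is a 1,3-dipolar cycloaddition of a nitrile sulfide to a carbonyl group.

The nitrile sulfide `[CH:1]#[N+:6][S-:4]` is a chain of three heavy atoms. C1 carries one hydrogen and a triple bond to N6, N6 carries the formal positive charge, and S4, singly bonded to N6, carries the formal negative charge. The two ends of that chain are C1 and S4, and each receives a new partner from the second reactant. That reactant, `COC[C:3](=[O:9])c1ncco1`, is a ketone. Its carbonyl carbon C3 is double bonded to O9 and bears two substituents: a methoxymethyl group and an oxazole ring, attached through the ring carbon that lies between the ring nitrogen and the ring oxygen. Neither substituent takes part in the bond changes. The pairing is C1 with the oxygen O9 and S4 with the carbon C3: C1-O9 forms, S4-C3 forms, C1-N6 drops from a triple to a double bond, and O9-C3 drops to a single bond. The sulfur-nitrogen bond remains single as drawn. The product `COC[C@@:3]1(c2ncco2)[O:9][CH:1]=[N:6][S:4]1` holds a new five-membered ring of C3, S4, N6, C1 and O9, and neither formal charge remains. C3 now bears S4, O9, the methoxymethyl group and the oxazole ring, and it is a stereocentre as drawn; C1 keeps its hydrogen and now bears O9.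

Electronic energies in the gas phase, barriers from the separated molecules; both levels on geometries from B3LYP-D3(BJ)/def2-SVP. 2.9 kcal/mol at B3LYP-D3(BJ)/def2-SVP, 6.2 kcal/mol at B3LYP-D3(BJ)/def2-TZVP: this step's barrier moves by +3.3 kcal/mol between the two. Over 44 steps of the class, computed alike, that change has a median of +3.3 kcal/mol; its middle eight tenths run from +2.3 kcal/mol to +4.1 kcal/mol: this step lies inside that span. Add the class's median to a barrier at B3LYP-D3(BJ)/def2-SVP: in eight of ten or more of these steps the sum lay within 1.0 kcal/mol of the barrier at B3LYP-D3(BJ)/def2-TZVP; on a next step of the class allow for as much. For this step too the sum came within the allowance: 6.2 kcal/mol, 0.0 kcal/mol from its barrier at B3LYP-D3(BJ)/def2-TZVP; with nothing added the two barriers lie 3.3 kcal/mol apart; this step is one of the 44 steps counted.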